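At the reactant end of the path, before any bond has started to change, the starting molecule is one seven-membered ring of six carbons and a sulfur. The reaction as drawn is `O=[S:10]1(=O)[CH2:4][CH:3]=[CH:8][CH:5]=[C:6](C2CC2)[CH2:2]1>>O=[S:10]=O.C1CC1[C:6](/[CH:5]=[CH:8]\[CH:3]=[CH2:4])=[CH2:2]`. The left side is the single molecule `O=S1(=O)CC=CC=C(C2CC2)C1`; the right side holds two molecules, `O=S=O` and `C=C/C=C\C(=C)C1CC1`. As drawn, from left to right, this step is a cheletropic loss of sulfur dioxide from a 2,7-dihydrothiepine 1,1-dioxide to a hexa-1,3,5-triene whose middle double bond is cis along the chain. The labelled reactant, `O=[S:10]1(=O)[CH2:4][CH:3]=[CH:8][CH:5]=[C:6](C2CC2)[CH2:2]1`, can be read round the ring from sulfur: S10 is bonded to C4, C4 to C3, C3 to C8, C8 to C5, C5 to C6, C6 to C2, and C2 back to S10. S10 carries two oxygens, each drawn with a double bond, and both stay on it in `O=S=O`. C4 and C2 are methylene groups. C3-C8 and C5-C6 are drawn double, with the single bond C8-C5 between them. C3, C8 and C5 each carry one hydrogen, and C6 bears a cyclopropyl group. No atom has a formal charge on either side of the reaction.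

The two bonds that break are C4-S10 and C2-S10, in the same step, and the drawing shows no new bond between atoms that were apart in the reactant. Sulfur leaves with its two oxygens as a separate molecule, and the six ring carbons remain as an open chain in the order C4, C3, C8, C5, C6, C2. Along that chain, C4-C3 rises to a double bond, C3-C8 drops to a single bond, C8-C5 rises to a double bond, C5-C6 drops to a single bond, and C6-C2 rises to a double bond. Each of the two breaking bonds joins S10 to a methylene carbon, and each methylene carbon has a doubly bonded carbon as its other ring neighbour. The surroundings of the two differ: C4 is joined to C3, which carries a hydrogen alone, whereas C2 is joined to C6, the carbon with the cyclopropyl group. That group is drawn unchanged on both sides. In `[CH2:4]=[CH:3]/[CH:8]=[CH:5]\[C:6](=[CH2:2])C1CC1` it stands on C6, the inner carbon of the C6-C2 double bond, and C4 and C2 are the methylene ends of the chain.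

At B3LYP-D3(BJ)/def2-SVP in the gas phase: electronic energies, counted from the minimum at the reactant end of the path; a bond's progress is the share made of its change in Wiberg bond order between the path's two ends. This step's barrier is 20.8 kcal/mol and its reaction energy +13.8 kcal/mol. The saddle point has C4-S10 at 2.57 Å (bond order 0.17) and C2-S10 at 2.19 Å (bond order 0.38). The 106 steps of its class, computed alike, have a median of 64% for how far the two breaking bonds have come at the saddle point, and eight of ten lie between 59% and 67%; here it is 64% on the mean: this step lies inside that span. Cut in two at their median reaction energy, +12.3 kcal/mol, these steps part so: the less uphill half has its saddle points at a median of 63%, the other half at 65%: 2 points apart, the less uphill half the less far along, but step by step the tie is weak (a correlation of +0.47 between reaction energy and progress; under +0.50): in this class the two halves do not part clearly; this step is of the more uphill half. Three classes, computed alike and ordered by their median reaction energies, each with that median and, behind it, the median of how far the bonds have come at its saddle points: a 1,3-dipolar cycloaddition of a nitrile sulfide to an alkene, 789 steps: -35.1 kcal/mol, 27%; a 1,3-dipolar cycloaddition of an azide to an alkene, 507 steps: -20.3 kcal/mol, 35%; this step's class, 106 steps: +12.3 kcal/mol, 64%. Eight of ten or more of the steps of this step's class keep within 5 points of its median; allow for as much on a next step of the class. On the same geometries the more reliable ωB97M-V/def2-TZVP gives this step a barrier of 37.5 kcal/mol and a reaction energy of +23.2 kcal/mol. At ωB97M-V/def2-TZVP the median reaction energy for this step's class would be about +22 kcal/mol in place of +12.3 kcal/mol. At ωB97M-V/def2-TZVP the median reaction energy for the 1,3-dipolar cycloaddition of a nitrile sulfide to an alkene would be about -45 kcal/mol in place of -35.1 kcal/mol.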